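Student: Which new bond gets going first in this step?

Tutor: Begin with the drawing: `Brc1ccc(C[C:2]#[CH:1])cc1.Cl[B:9](Cl)[Cl:3]>>Cl[B:9](Cl)/[C:2](Cc1ccc(Br)cc1)=[CH:1]\[Cl:3]`. As drawn, from left to right, this step is a haloboration of an alkyne, boron and the halogen adding to one side over four centres. Partner A is `[CH:1]#[C:2]Cc1ccc(Br)cc1`, which bears C1 and C2, and partner B is `Cl[B:9](Cl)[Cl:3]`, which bears Cl3 and B9.

Read the changes off the structures, one atom at a time. C2 takes boron, so C2-B9 forms. C1 takes chlorine, so C1-Cl3 forms. Cl3 leaves boron, so B9-Cl3 breaks. C2-C1 is a triple bond on the left and a double bond on the right. C2 also carries the methylene link to the bromine-bearing ring, and C1 carries a hydrogen. Three questions stay open. Where does the saddle point lie between the two ends of the path? Which partner gives electrons? How high is the climb?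

Start at the saddle point. The optimised structure has 1.71 Å for C2-B9 and 2.44 Å for C1-Cl3 and 1.93 Å for B9-Cl3 at the transition state. Compare that with B9-Cl3 measuring 1.75 Å at the reactant end of the path, and with C2-B9 measuring 1.56 Å at the product end of the path and C1-Cl3 measuring 1.74 Å.

The charges are IAO charges and the bond orders are of Wiberg's kind, in the IAO basis, at B3LYP-D3(BJ)/def2-SVP. How far has each bond travelled? C2-B9 stands at 65% of its change in bond order at the transition state. C1-Cl3 stands at 24% of its change in bond order, and B9-Cl3 stands at 33% of its change in bond order. On average the three forming and breaking bonds stand at 41% of their change in bond order, and this is a central transition state. As for the sequence you asked about, along the path C2-B9 changes before C1-Cl3, and along the path C1-Cl3 and B9-Cl3 change together. The path has a single stage.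

Which way does charge run between the partners? Partner A has given up 0.32 e of charge at the transition state, and partner B has taken up 0.32 e of charge at the transition state. Now look at the two atoms that meet in the new bond to chlorine. The calculation has C1 with a charge of -0.23 e at the reactant end of the path and C1 with a charge of 0.01 e at the transition state. For the other atom it has Cl3 with a charge of -0.04 e at the reactant end of the path and Cl3 with a charge of -0.15 e at the transition state. Among the frontier orbitals, the gap from the HOMO of partner B to the LUMO of partner A at B3LYP-D3(BJ)/def2-SVP, 7.8 eV, is larger than the gap from the HOMO of partner A to the LUMO of partner B at B3LYP-D3(BJ)/def2-SVP, 5.2 eV.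

Energies come next. Unless something else is named, barriers are counted from the complex of the two partners and given in enthalpy, in the gas phase, at B3LYP-D3(BJ)/def2-TZVP//B3LYP-D3(BJ)/def2-SVP. What does it cost to bend each partner into shape? The electronic distortion energy of partner B at B3LYP-D3(BJ)/def2-SVP in the gas phase, 29.4 kcal/mol, is larger than that of partner A, 17.5 kcal/mol. Once they are in shape, the calculation has an electronic interaction energy of -34.0 kcal/mol between the two distorted partners at the transition state at B3LYP-D3(BJ)/def2-SVP in the gas phase.

How high is the barrier? The calculation gives a 23.0 kcal/mol barrier above the complex of the two partners, in enthalpy at B3LYP-D3(BJ)/def2-TZVP//B3LYP-D3(BJ)/def2-SVP in the gas phase. And where does the step end? The calculation finds a reaction energy that comes to -11.0 kcal/mol between the minima at the two ends of the path, in enthalpy at B3LYP-D3(BJ)/def2-TZVP//B3LYP-D3(BJ)/def2-SVP in the gas phase.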